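The bonds to be made and broken are read from `N#CC[N+:2]([CH-:1][CH:7]=[CH2:4])=[CH2:5]>>N#CC[N:2]1[CH:1]=[CH:7][CH2:4][CH2:5]1`: C5-C4 forms, and no pair of bonded atoms comes apart. As drawn, from left to right, this step is a 1,5-electrocyclisation of a C-vinyl azomethine ylide. The left side, `[CH2:4]=[CH:7][CH-:1][N+:2](=[CH2:5])CC#N`, is an open chain with a positive formal charge on N2 and a negative one on C1. There, C5 and C4 are the methylene ends of two separate double bonds, one to N2 and one to C7. The substituent at N2 is a cyanomethyl group, and C1 and C7 each bear one hydrogen. The right side, `N#CC[N:2]1[CH:1]=[CH:7][CH2:4][CH2:5]1`, carries no formal charge and holds a five-membered ring of four carbons and one nitrogen. The remaining changes in the drawing are changes of bond order: N2-C5 drops to a single bond, C7-C4 drops to a single bond, and C1-C7 rises to a double bond. For both reaction energies the reactant side's energy is taken off the product side's: a difference between the reactant and the product, each at its lowest located minimum; the geometries, the harmonic frequencies and the energies all come from one level, B3LYP-D3(BJ)/def2-SVP in the gas phase; the class is one in which one molecule becomes another; 298.15 K, every species an ideal gas at 1 atm. This step has an electronic reaction energy of -41.1 kcal/mol; in free energy it stands at -37.9 kcal/mol: a correction of +3.2 kcal/mol. The number of molecules stays the same, so translation and nearly all rotation carry over: the entropy term alone comes to +1.9 kcal/mol; zero-point energy and thermal enthalpy make up the other +1.3 kcal/mol of the correction. Taking every class together, over 14,077 computed steps in which one molecule becomes another, none larger than 26 non-hydrogen atoms, the median of the corrections is 0.0 kcal/mol and four in five fall between -1.7 kcal/mol and +2.8 kcal/mol; for a step whose class is not counted, that gives: the electronic reaction energy as it stands, margin 2.8 kcal/mol. In this class by itself 124 steps are counted: a median correction of +2.7 kcal/mol, with four in five from +2.1 kcal/mol to +3.2 kcal/mol; the step told here stands at the upper end of that range. For a further step of the class: add 2.7 kcal/mol to its electronic reaction energy to obtain the one in free energy; margin 0.6 kcal/mol (how far that range reaches from its median); such a margin covers the correction alone and says nothing of how accurate either reaction energy is. On this step the coarser rule adds nothing: -41.1 kcal/mol against -37.9 kcal/mol computed, 3.2 kcal/mol apart, outside the coarser rule's margin of 2.8 kcal/mol. By the class's median, -41.1 kcal/mol plus 2.7 kcal/mol, the estimate for this step is -38.4 kcal/mol: a gap of 0.5 kcal/mol to the computed -37.9 kcal/mol, inside the class's margin of 0.6 kcal/mol; of the two the class's rule lands nearer.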